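The structure to read is `N1(c2ccc3CN(S(N(C)Cc4c(F)cccc4Cl)(=O)=O)CCc3c2)C[CH2:5][N:6]([C:2]([CH3:1])=[O:3])[C@H:4](C)C1`. Start at the benzene ring carrying fluorine and chlorine on either side of its benzylic carbon. That carbon leads to a nitrogen bearing a methyl group, and this nitrogen is bonded to the sulfur of a sulfonyl group. The sulfur holds the ring nitrogen of a tetrahydroisoquinoline, whose benzene ring carries a piperazine through one of its nitrogens. At the far side of the piperazine sits N6, bonded to the ring carbon C4, which bears a methyl group, to the ring methylene C5, and to the carbonyl carbon C2 of an acetyl group, with O3 and the methyl C1 on C2. The step is a turn about the carbon-nitrogen bond of a tertiary amide. The bond that turns is C2-N6, and the acetyl group swings about it. The energies and geometries are those of OrbMol v2 (a neural network potential).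

The forecaster, shown only the drawing and the motion, took this for an ordinary tertiary amide rotation in which the amide's conjugation had to be broken. In the gas phase, with no surroundings to stabilise the polar planar form, it looked for a barrier somewhat under the usual amide range, taking an acetyl on a dialkyl nitrogen as its guide. The aryl-bearing distal nitrogen, it reasoned, withdrew slightly and tightened the amide (a mistake, since withdrawal from N6 weakens the conjugation and loosens the amide), while the ring methyl strained the planar ground state and eased the barrier, and on that mistaken premise the two effects roughly cancelled. It put the ring methyl axial in both rotamers, which left the hydrogen on C4 near the amide plane and made the rotamers differ only modestly. At the start the more substituted C4 faced the small oxygen O3, and at the end it faced the methyl C1, which it judged a little more crowded, placing the end slightly above the start. At the saddle point it pictured N6 pyramidalising and losing its partial double bond, with C2-N6 stretching.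

Gas-phase electronic energy is meant, counted from the starting form, except where stated. The calculation gives a barrier of 9.7 kcal/mol in electronic energy. The path began from one starting conformer. The end lies 3.0 kcal/mol above the start in electronic energy. The path carries a return barrier of 6.7 kcal/mol in electronic energy. In free energy at 298 K the end lies at 4.0 kcal/mol against the start. The free energy profile holds a free energy barrier of 10.0 kcal/mol at 298 K (low modes treated after Grimme).

In the first minimum C4 stands on the side of O3, and in the second minimum C5 does. At the transition state C4 and C5 straddle the carbonyl plane and lean toward O3. Only one of the two paths over the top was followed. The torsion angle O3-C2-N6-C5 reads 56° in the transition structure, against about 150° in the first minimum and about 0° in the second minimum. In the first minimum the torsion O3-C2-N6-C4 is about 5°, at the transition state -66°, in the second minimum about -170°. C2-N6 is 1.38 Å in the first minimum, 1.45 Å in the transition structure and 1.37 Å in the second minimum. At the saddle point the angle sum at N6 comes to about 330°; it is 351° in the first minimum and 359° in the second minimum. In the first minimum C2-O3 is 1.22 Å, at the transition state 1.20 Å, in the second minimum 1.22 Å. C2-C1 comes to 1.50 Å in the transition state, against 1.51 Å in the first minimum and 1.51 Å in the second minimum. The potential was fitted to ωB97M-V with def2-TZVPD.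

On the barrier in electronic energy the forecaster said 15.5 kcal/mol, which is 5.8 kcal/mol too high. On the end minus the start in electronic energy the forecaster said 0.4 kcal/mol, which is 2.6 kcal/mol too low. The forecast of 1.45 Å for the axis at the saddle point met the computed value.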